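Let us start with what is drawn. The diene `[CH2:7]=[CH:8][C:5](=[CH2:4])S(C)(=O)=O` carries a methylsulfonyl group on C5, an inner carbon, while its two ends, C4 and C7, are plain methylene carbons. The alkyne `N#C[C:9]#[C:6]C#N` has a cyano group on C6 and another on C9. Two bonds form, C7-C9 and C4-C6. Within the diene, C7-C8 drops to a single bond and C5-C4 drops to a single bond, while C8-C5 rises to a double bond; in the alkyne, C6-C9 drops to a double bond. The product `CS(=O)(=O)C1=CCC(C#N)=C(C#N)C1` is a six-membered carbocycle with two double bonds.

What would one say before any number? The forecaster reasoned that the sulfonyl group pulls density out of the diene and that the cyano groups do the same to the alkyne. It reasoned that the electronic match between two such partners should be weak, so the barrier should sit above that of an ordinary diene with an activated alkene. The forecaster thought the dicyano alkyne and the open diene ends would still keep the saddle point accessible. For the reaction energy, the forecaster argued that trading two pi bonds for two sigma bonds should release much energy, and that an alkyne should release more than an alkene would.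

Now we need a convention: what follows is electronic energy at ωB97M-V/def2-TZVP on geometries from B3LYP-D3(BJ)/def2-SVP in the gas phase wherever nothing else is named, with each barrier counted from the separated molecules. For the climb to the six-membered saddle point we get a 15.7 kcal/mol barrier in electronic energy above the separated molecules at ωB97M-V/def2-TZVP//B3LYP-D3(BJ)/def2-SVP in the gas phase. The blind forecast of 19.0 kcal/mol for the barrier in electronic energy above the separated molecules at ωB97M-V/def2-TZVP//B3LYP-D3(BJ)/def2-SVP in the gas phase was 3.3 kcal/mol too high. Across the whole step the calculation gives a reaction energy of -72.3 kcal/mol in electronic energy between the separate, relaxed molecules of the two sides at ωB97M-V/def2-TZVP//B3LYP-D3(BJ)/def2-SVP in the gas phase. On that energy, the blind forecast of -50.0 kcal/mol for the reaction energy in electronic energy between the separate, relaxed molecules of the two sides at ωB97M-V/def2-TZVP//B3LYP-D3(BJ)/def2-SVP in the gas phase was 22.3 kcal/mol too high.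

We keep the geometries and change the level: on the geometries optimised at B3LYP-D3(BJ)/def2-SVP, the saddle point's and those of the minima on both sides, the barrier in electronic energy above the separated molecules in the gas phase comes to 11.7 kcal/mol at B3LYP-D3(BJ)/def2-SVP, 12.6 kcal/mol at B3LYP-D3(BJ)/def2-TZVP, 10.3 kcal/mol at PBE0-D3(BJ)/def2-TZVP and 15.7 kcal/mol at ωB97M-V/def2-TZVP. Against the geometry's own level, in electronic energy in the gas phase, the change from B3LYP-D3(BJ)/def2-SVP to B3LYP-D3(BJ)/def2-TZVP//B3LYP-D3(BJ)/def2-SVP moves the barrier, counted from the separated molecules, by 1.0 kcal/mol, which counts as about the same. With the other functional, in electronic energy in the gas phase, the change from B3LYP-D3(BJ)/def2-SVP to PBE0-D3(BJ)/def2-TZVP//B3LYP-D3(BJ)/def2-SVP lowers the barrier, counted from the separated molecules, by 1.4 kcal/mol.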